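In the reaction `C1CCC(C[C:2](=[O:6])[CH2:7][SiH3:1])C1>>C1CCC(C[C:2]([O:6][SiH3:1])=[CH2:7])C1`, the left side has a silyl group, a silicon atom Si1 with three hydrogens, on the methylene carbon C7, and C7 stands next to the carbonyl carbon C2, which holds O6 by a double bond. As drawn, from left to right, this step is a 1,3-shift of a silyl group from carbon to oxygen.

The reactant is a ketone. Besides O6 and C7, C2 carries a further methylene carbon, one that has no label in the drawing, and this carbon bears a cyclopentyl group. The ring of that group has five carbon atoms, all of them unlabelled. In the reactant, C7 has four single bonds: to Si1, to C2 and to two hydrogens. O6 has C2 as its one neighbour. The product is a silyl enol ether, with O6 between Si1 and C2 and with C7 as a terminal methylene end. On the product side the Si1-O6 bond is new, and the Si1-C7 bond is gone. C2-O6 drops to a single bond, and C7-C2 rises to a double bond.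

The geometries come from B3LYP-D3(BJ)/def2-SVP and stay the same at both levels; electronic energies in the gas phase are used throughout; each reaction energy is taken between the reactant and the product, each at its lowest located minimum. From B3LYP/def2-SVP to B3LYP-D3(BJ)/def2-SVP this step's reaction energy goes from -5.2 kcal/mol to -4.9 kcal/mol; the shift is +0.3 kcal/mol. Among the 203 steps counted for this class, shifts run from +0.2 kcal/mol to +2.8 kcal/mol in eight cases of ten, with a median of +1.4 kcal/mol; among those counted, this step lies inside that span. As to a further step of the class, add 1.4 kcal/mol to its reaction energy at B3LYP/def2-SVP to estimate the one at B3LYP-D3(BJ)/def2-SVP, usually to within 1.4 kcal/mol (how far the span above reaches from its median); the margin is on the shift between the two levels alone, not on how accurate either level is. Worked on this step, -5.2 kcal/mol plus 1.4 kcal/mol makes -3.8 kcal/mol; the calculation at B3LYP-D3(BJ)/def2-SVP has -4.9 kcal/mol; 1.1 kcal/mol apart, inside the margin.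

How often such an estimate holds was counted on some computed cases of the class; for further cases it may hold less often.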